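Two aryl groups sit on the reactant `O=[N+]([O-])c1cccc(-[n:9]2[c:8](=O)[o:3][c:2](-c3ccccc3)[n:1]2)c1`: an unsubstituted phenyl group on C2, and on N9 a phenyl ring with a nitro group meta to the point of attachment. The reaction as drawn is `O=[N+]([O-])c1cccc(-[n:9]2[c:8](=O)[o:3][c:2](-c3ccccc3)[n:1]2)c1>>O=[C:8]=[O:3].O=[N+]([O-])c1cccc([N-:9][N+:1]#[C:2]c2ccccc2)c1`. The step drawn here, read from left to right, is a loss of carbon dioxide from a 1,3,4-oxadiazol-2(3H)-one to a nitrile imine.

The reactant is a five-membered heterocycle whose ring runs N9, C8, O3, C2, N1 and back to N9. C8 is the carbonyl carbon: it bears an exocyclic oxygen and is bonded to N9 and to O3. C2 is bonded to O3 and N1 and carries the phenyl group. N1 carries no substituent, and its only neighbours are C2 and N9. The nitro group is the one formally charged unit of the reactant, and it stands on the aryl ring, outside the heterocycle.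

Two bonds break in this step: C2-O3 and N9-C8. Both belong to the heterocycle, so the ring opens at two places. C8 departs with its exocyclic oxygen and with O3, and C8-O3 rises to a double bond, which gives carbon dioxide, `O=C=O`. The other product, `O=[N+]([O-])c1cccc([N-:9][N+:1]#[C:2]c2ccccc2)c1`, is an open chain: C2-N1 is drawn as a triple bond, N1 bears a formal positive charge and N9 a formal negative charge. C2 keeps the phenyl group and N9 keeps the nitro-bearing aryl ring, and the link between N1 and N9 is untouched by the step.

Gas phase, electronic energies, barriers from the reactant at its lowest located minimum; the geometries come from B3LYP-D3(BJ)/def2-SVP. At B3LYP-D3(BJ)/def2-SVP this step's barrier is 52.4 kcal/mol, at B3LYP-D3(BJ)/def2-TZVP 49.3 kcal/mol: a move by -3.1 kcal/mol. The 54 steps of its class computed alike show -2.6 kcal/mol in the median for that change, eight of ten between -3.3 kcal/mol and -2.5 kcal/mol: this step lies inside that span. What to allow for on a next step of this class computed alike: 0.7 kcal/mol around the barrier at B3LYP-D3(BJ)/def2-SVP with the class's median added, as in eight of ten or more of these steps. On this step itself 52.4 kcal/mol with the median added gives 49.8 kcal/mol, 0.5 kcal/mol from the 49.3 kcal/mol at B3LYP-D3(BJ)/def2-TZVP: within that allowance; without the median added the miss is 3.1 kcal/mol; this step is one of the 54 steps counted. On the same geometries the more reliable ωB97M-V/def2-TZVP gives this step a barrier of 58.7 kcal/mol.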